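The question: in the step `CO[C:8](=O)[C@:9]1(C)[CH:2]=[CH:3][CH:7]=[C:6]1OC(C)=O>>CO[C:8](=O)[C@:6]1(OC(C)=O)[C:9](C)=[CH:2][CH:3]=[CH:7]1`, how high is the barrier, how long are the two changing bonds at the transition state, and what kind of transition state is it?

The forecaster could see the structures, the bonds that change, the level, the medium and the question, and it could see no number of the calculation. The drawing alone offers this much. The ring holds five carbons: C9, C2, C3, C7 and C6. In the reactant C9 is the saturated ring carbon and bears a methyl group and the ester group, whose carbonyl carbon is C8. C6 stands next to C9 in the ring and bears the acetoxy group. The ring double bonds lie between C2 and C3 and between C7 and C6. In the product C8 is bonded to C6, which now bears both the ester group and the acetoxy group, while C9 keeps its methyl group. So C8-C9 breaks and C8-C6 forms. C9-C2 and C7-C3 each rise to a double bond, and C6-C7 and C3-C2 each drop to a single bond.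

As drawn, from left to right, this step is a [1,5]-sigmatropic shift of an acyl group around a cyclopentadiene ring.

The forecaster pictured C8 bridging C9 and C6 roughly symmetrically at the transition state. It reasoned that the carbonyl pi system would assist by interacting with the ring electrons. It expected the ester group to be a much more willing migrator than a plain alkyl group, which would put the barrier well below that of a methyl shift. The methyl group on C9 should give some push to the departing carbon. The acetoxy group on C6 was thought to raise the electron density at the receiving carbon, which is probably mistaken, since such a group withdraws from the carbon that bears it and its weak pi donation enriches C7 instead. The forecaster judged the reaction close to thermoneutral, so it expected a central transition state. The forecaster expected C8-C9 to be a little shorter than C8-C6 there. It reasoned that both bonds should lie in the usual range of bridging distances for this kind of shift.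

Now for the calculation. What follows is free energy (harmonic, 1 atm) at ωB97M-V/def2-TZVP on geometries from B3LYP-D3(BJ)/def2-SVP in the gas phase, with each barrier counted from the reactant at its lowest located minimum, wherever nothing else is named. The transition state connecting `COC(=O)[C@]1(C)C=CC=C1OC(C)=O` and `COC(=O)[C@@]1(OC(C)=O)C=CC=C1C` has a single imaginary frequency of 615i cm-1. The step has a barrier that comes to 30.7 kcal/mol in free energy (harmonic, 1 atm) above the reactant at its lowest located minimum at ωB97M-V/def2-TZVP//B3LYP-D3(BJ)/def2-SVP in the gas phase. The blind forecast of 26.0 kcal/mol for the barrier in free energy (harmonic, 1 atm) above the reactant at its lowest located minimum at ωB97M-V/def2-TZVP//B3LYP-D3(BJ)/def2-SVP in the gas phase came out 4.7 kcal/mol too low. The step also carries a reaction energy of -0.3 kcal/mol in free energy (harmonic, 1 atm) between the reactant and the product, each at its lowest located minimum at ωB97M-V/def2-TZVP//B3LYP-D3(BJ)/def2-SVP in the gas phase.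

The geometry comes next, beginning with the bond that breaks. The optimised path starts with C8-C9 measuring 1.54 Å at the reactant end of the path and passes through C8-C9 measuring 1.93 Å at the transition state. The forecast of 2.15 Å for C8-C9 came out 0.22 Å too long. On the other side of the bridge, the structure has C8-C6 measuring 1.89 Å. The forecast of 2.20 Å for C8-C6 came out 0.31 Å too long. The path then ends with C8-C6 measuring 1.54 Å at the product end of the path.

What remains is the electronic character of the transition state and the way the bonds share the change. The charges are IAO charges and the bond orders are of Wiberg's kind, in the IAO basis, at B3LYP-D3(BJ)/def2-SVP. The carbon on the move is C8 with a charge of 0.52 e at the reactant end of the path and C8 with a charge of 0.50 e at the transition state. The ring carbon it leaves is C9 with a charge of -0.03 e at the reactant end of the path and C9 with a charge of 0.01 e at the transition state. The ring carbon it reaches is C6 with a charge of 0.19 e at the reactant end of the path and C6 with a charge of 0.18 e at the transition state.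

The ring shows a bond order of 1.34 for C9-C2 and a bond order of 1.45 for C7-C3. Elsewhere in the ring stand a bond order of 1.29 for C6-C7 and a bond order of 1.42 for C3-C2. The two bonds to the migrating carbon show a bond order of 0.43 for C8-C6 and a bond order of 0.40 for C8-C9. C8-C6 has covered 47% of the way to its product bond order, and C8-C9 has covered 57% of the way to its product bond order. C8-C6 makes up 53% of the stretching of the two forming and breaking bonds in the imaginary mode, and C8-C9 makes up 47% of the stretching of the two forming and breaking bonds in the imaginary mode. The pair has a synchronicity of 0.90 at the transition state. Along the path the bonds change in one stage. On average the two forming and breaking bonds stand at 52% of their change in bond order at the transition state. The blind forecast that the transition state would be central holds: this is a central transition state.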